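Start at the reactant end of the path: two separate molecules, every bond as drawn. The reaction as drawn is `C/[CH:5]=[N+:6](/C)[O-:8].C/[CH:2]=[CH:3]/CO>>C[C@@H:5]1[N:6](C)[O:8][C@@H:2](C)[C@@H:3]1CO`. The step drawn here, read from left to right, is a 1,3-dipolar cycloaddition of a nitrone to an alkene.

Reading the left side, C5 carries a methyl group and a hydrogen and is double-bonded to N6. N6 carries a methyl group and the positive formal charge. O8 is bonded to N6 and carries the negative formal charge. On the alkene, C2 and C3 share the double bond; C2 bears a methyl group and C3 a hydroxymethyl group, drawn trans across that double bond.

Now the right side. C5-C3 forms and O8-C2 forms, so a ring closes. Walking round it gives C5, N6, O8, C2 and C3: five ring atoms, with both formal charges gone. C5-N6 drops to a single bond, and C3-C2 drops to a single bond. The methyl group stays on N6 and the hydroxymethyl group stays on C3, and C5, C2 and C3 are all drawn as stereocentres.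

The transition state in the calculation is endo, with the methyl group on the alkene as the reference group. The path has a single stage. For the energies from here on, note that unless something else is named, an energy here is an electronic energy at B3LYP-D3(BJ)/def2-SVP in the gas phase and a barrier is counted from the complex of the two partners. By bond order is meant the Wiberg bond order in the IAO basis.

How far apart are C5 and C3, and O8 and C2, near the start of the stretch? The point at 1% of the stretch of the path in which the bonds change has an electronic energy at B3LYP-D3(BJ)/def2-SVP in the gas phase of 8.0 kcal/mol above the complex of the two partners, with 2.78 Å for C5-C3 (bond order 0.05), 2.57 Å for O8-C2 (0.06).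

Where does the transition state lie in that stretch? 49% of the stretch of the path in which the bonds change lies before the transition state.

Back to C5-C3 and O8-C2 at that place. The point at 49% of the stretch of the path in which the bonds change has an electronic energy at B3LYP-D3(BJ)/def2-SVP in the gas phase of 19.5 kcal/mol above the complex of the two partners, with 2.20 Å for C5-C3 (bond order 0.38), 2.12 Å for O8-C2 (0.35).

From the point at 49% of that stretch the energy has 39.6 kcal/mol yet to fall to the minimum at the product end of the path. The step as a whole comes with a reaction energy of -20.1 kcal/mol at B3LYP-D3(BJ)/def2-SVP in the gas phase, in electronic energy, between the minima at the two ends of the path.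

How high is the climb? The calculation gives a barrier of 19.5 kcal/mol at B3LYP-D3(BJ)/def2-SVP in the gas phase, in electronic energy, above the complex of the two partners. Beside it stands a barrier of 23.7 kcal/mol at ωB97M-V/def2-TZVP//B3LYP-D3(BJ)/def2-SVP in the gas phase, in electronic energy, above the complex of the two partners.

And how far have the two forming bonds come at the transition state? Early or late is judged here by the bond orders: on average the two forming bonds have come 38% of their way at the transition state (early under 40%, late over 60%), which makes it early; the place on the way, in per cent of the stretch, is a second measure.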